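`[H]/N=N\[CH:1]=[CH2:4].O[CH2:3][CH3:8]`

H3-C1 and H8-C4 have to be made, and C3-H3 and C8-H8 have to be broken, in this step: `[H]/N=N\[CH:1]=[CH2:4].O[CH2:3][CH3:8]>>O[CH:3]=[CH2:8].[H]/N=N\[CH2:1][CH3:4]`.

A class means here the same pattern of bonds that form, break or change their order, between the same elements; its members are steps of two public data sets, computed anew.

Which molecules carry these atoms? The diazene `[H]/N=N\[CH:1]=[CH2:4]` has two nitrogens joined by a double bond. One nitrogen bears a hydrogen and the other bears a vinyl group, and that hydrogen and the vinyl carbon C1 are drawn cis across the double bond. Its partner `CCO` is ethanol.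

What sits at the four reacting carbons? C1 bears one hydrogen and a nitrogen, and it is doubly bonded to C4. C4 is a methylene end with two hydrogens. In ethanol, C3 bears the hydroxyl group, H3 and one further hydrogen, and it is joined to C8. C8 is a methyl carbon, and H8 is one of its three hydrogens.

Where does each hydrogen go? H3 passes from C3 to C1, and H8 passes from C8 to C4, in the same step. The hydroxyl group and the nitrogen-nitrogen double bond take no part in the bond changes.

What do the reacting atoms form at the saddle point? They form a ring of six atoms: C1, H3, C3, C8, H8 and C4, in that order around the ring.

What is new in the products? C3-C8 rises to a double bond, and this gives ethenol, `[CH2:8]=[CH:3]O`, with its hydroxyl group on C3. C1-C4 drops to a single bond, and this gives `[H]/N=N\CC`, where an ethyl group stands on the nitrogen chain.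

Both barriers are electronic energies in the gas phase, counted from the separated molecules, on geometries from B3LYP-D3(BJ)/def2-SVP. This step's barrier is 49.2 kcal/mol at M06-2X/def2-TZVP and 50.2 kcal/mol at ωB97M-V/def2-TZVP: it moves by +1.0 kcal/mol. For that change the class's median is +0.4 kcal/mol over 71 steps computed alike; eight of ten lie between -0.2 kcal/mol and +1.1 kcal/mol; this step lies inside that span. Between M06-2X/def2-TZVP and ωB97M-V/def2-TZVP the class's median move is small, +0.4 kcal/mol: on a next step of this class computed alike it is the allowance that counts: 0.7 kcal/mol around the barrier at M06-2X/def2-TZVP with the median added, as in eight of ten or more of these steps. For this step the sum is 49.6 kcal/mol and the barrier at ωB97M-V/def2-TZVP 50.2 kcal/mol: 0.6 kcal/mol apart, within the allowance; with nothing added the two barriers lie 1.0 kcal/mol apart; this step is one of the 71 steps counted.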